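`c1cc([C:6]([CH:7]=[C:2]=[O:9])=[O:8])co1.C[C:10]#[CH:1]>>C[c:10]1[o:8][c:6](-c2ccoc2)[cH:7][c:2](=[O:9])[cH:1]1`

`c1cc([C:6]([CH:7]=[C:2]=[O:9])=[O:8])co1.CO[C:10]#[CH:1]>>CO[c:10]1[o:8][c:6](-c2ccoc2)[cH:7][c:2](=[O:9])[cH:1]1`

The pair shown is made of two reactions of a single class: from left to right as drawn, a [4+2] cycloaddition of an alpha-oxoketene with an alkyne to a 4H-pyran-4-one each time.

Both the methyl member and the methoxy member have the same alpha-oxoketene on the left-hand side: C2 carries O9 and is double-bonded to C7, and C7 is joined to C6, the carbonyl carbon that holds O8 and a furan ring. Its partner on that side is a terminal alkyne, with the triple bond C10-C1 and a hydrogen on C1. The right-hand side of each member is one molecule, which contains a six-membered ring with one ring oxygen. That ring runs through C10, O8, C6, C7, C2 and C1 and closes back on C10. Two bonds are new on the right-hand side: O8-C10 forms and C2-C1 forms. No bond between the labelled atoms is lost outright. Among the bonds that change order as drawn, O8-C6 drops to a single bond, C7-C2 drops to a single bond, C6-C7 rises to a double bond, and C10-C1 drops from a triple to a double bond. The one group that is changed stands on C10: the methyl member has a methyl group there, the methoxy member a methoxy group, attached through its oxygen. On both sides of each reaction, that group sits directly on C10, an atom whose bonds change.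

Lower means more negative or less positive, and a lower member is named only where the two differ by more than 1.0 kcal/mol; neither the kind of energy nor the medium changes: each number is an electronic reaction energy in the gas phase; the four numbers rest on the structures optimised at B3LYP-D3(BJ)/def2-SVP; right-hand side less left-hand side, taken between the separate, relaxed molecules of the two sides: that is either member's reaction energy.

The reaction energies at B3LYP-D3(BJ)/def2-SVP are -64.1 kcal/mol (the methyl member) and -76.3 kcal/mol (the methoxy member), so that the methoxy member lies 12.2 kcal/mol lower.

At ωB97M-V/def2-TZVP the methyl member shows a reaction energy of -57.9 kcal/mol, the methoxy member one of -71.2 kcal/mol; the methoxy member's reaction energy is the lower of the two, by 13.3 kcal/mol.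

The methoxy member's reaction energy less the methyl member's equals the energy of an exchange on paper, in which the methoxy member's reaction runs forwards and the methyl member's backwards.

The step from B3LYP-D3(BJ)/def2-SVP to ωB97M-V/def2-TZVP changes the reaction energy of the methyl member by +6.2 kcal/mol and that of the methoxy member by +5.1 kcal/mol; with its sign, the difference is -12.2 kcal/mol before and -13.3 kcal/mol after the change, 1.1 kcal/mol apart.

The count for this class covers 333 pairs built from 229 reactions: a pair's difference changes by a median of 0.6 kcal/mol, against 6.0 kcal/mol for a reaction energy alone, both as sizes; in eight pairs out of ten the change is 1.4 kcal/mol or less; 217 pairs can be ranked at B3LYP-D3(BJ)/def2-SVP, and at ωB97M-V/def2-TZVP the ranking is unchanged in 194, reversed in none and lost, as too close, in 23; that count includes this pair.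

For one more pair from the class, the difference at ωB97M-V/def2-TZVP can be put equal to the one at B3LYP-D3(BJ)/def2-SVP, a rule that is off by 1.4 kcal/mol or less eight times out of ten; the lower member stays the lower in 194 of 217 pairs that can be ranked; for a single reaction energy the median shift is 6.0 kcal/mol, two times the difference's 0.6 kcal/mol or more; agreement between the two settings is counted; the accuracy of either level is a separate matter.

This pair: a change of 1.1 kcal/mol in the difference, within the 1.4 kcal/mol that covers eight pairs in ten; and the methoxy member keeps the lower reaction energy from B3LYP-D3(BJ)/def2-SVP to ωB97M-V/def2-TZVP.

How often such an estimate holds was counted on some computed cases of the class; for further cases it may hold less often.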